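`C/[CH:3]=[N:5]\N.C[CH:9](O)[OH:1]`

Start with the bonds that have to be made and broken, H9-C3 and H1-N5 on the one hand, C9-H9 and O1-H1 on the other, in `C/[CH:3]=[N:5]\N.C[CH:9](O)[OH:1]>>C[C:9](O)=[O:1].C[CH2:3][NH:5]N`. In this step a carbon-hydrogen bond forms, a hydrogen-nitrogen bond forms, a carbon-hydrogen bond breaks, a hydrogen-oxygen bond breaks, a carbon-oxygen single bond becomes a double bond and a carbon-nitrogen double bond becomes a single bond; the steps of its class, steps that start from two molecules, taken from a public data set and computed anew, all share this pattern of bonds between the same elements. Of a structure only the changing bonds, and which of them have an atom in common, decide on membership; 8 non-hydrogen atoms is the largest member's size.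

What are you looking at? One partner is the hydrazone of acetaldehyde: C3 carries a methyl group and one hydrogen and is double-bonded to N5, and N5 carries an amino group. The other partner is the hydrate of acetaldehyde, a geminal diol: C9 carries a methyl group, a hydroxyl group, the hydrogen H9 and the oxygen O1, and O1 carries H1. Where do the two hydrogens go? The diol gives up both, H9 going to carbon C3 and H1 going to nitrogen N5. C9-O1 rises to a double bond, and C3-N5 drops to a single bond. At the saddle point the reacting atoms form a ring of six atoms. And what do you end up with? You get acetic acid, where C9 now bears the carbonyl oxygen O1 beside its hydroxyl group, and ethylhydrazine, where C3 is a methylene carbon bearing the former H9 and N5 bears the former H1 beside its amino group.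

Counted from the separated molecules: electronic energies, gas phase, geometries from B3LYP-D3(BJ)/def2-SVP throughout. Between B3LYP-D3(BJ)/def2-SVP and ωB97M-V/def2-TZVP this step's barrier moves by +9.2 kcal/mol: from 20.1 kcal/mol to 29.3 kcal/mol. Its class, 31 steps computed alike, has a median of +10.7 kcal/mol for that change, with eight of ten from +9.0 kcal/mol to +11.2 kcal/mol: this step lies inside that span. For a next step of this class computed alike, add the class's median to its barrier at B3LYP-D3(BJ)/def2-SVP and allow 1.7 kcal/mol either way for the barrier at ωB97M-V/def2-TZVP: it held in eight of ten or more of these steps. Taken as it is, this step's barrier at B3LYP-D3(BJ)/def2-SVP misses the one at ωB97M-V/def2-TZVP by 9.2 kcal/mol; once the median is added the distance is 1.5 kcal/mol (the sum: 30.8 kcal/mol): within the allowance. This step belongs to the 31 steps counted.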